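A: Start at the reactant end, with every bond still as drawn. The molecule is `C=CC[S@](C)=O`, with labels `C[S@@:5]([CH2:7][CH:6]=[CH2:1])=[O:4]`. S5 carries a methyl group, the oxygen O4 and the methylene carbon C7. C7 is joined to C6, and C6 is doubly bonded to the terminal carbon C1.

B: And the product?

A: It is `C=CCOSC`, with labels `C[S:5][O:4][CH2:1][CH:6]=[CH2:7]`. There O4 sits between S5 and C1, and the terminal double bond lies between C6 and C7.

B: Then let us go through the bonds. C1-O4 forms. C7-S5 breaks. C6-C7 rises to a double bond, and C1-C6 drops to a single bond. S5-O4 drops to a single bond.

A: Yes. The reacting atoms are C1, C6, C7, S5 and O4, so the transition state is a ring of five atoms.

B: My questions, then. Where on the path does the transition state lie? How do the two sigma bonds stand at it? How high is the barrier? Does the path run through in a single sweep or with a pause?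

A: Two conventions are needed for that. For the bonds, bond orders are Wiberg bond orders in the IAO basis. For the energies, barriers are counted from the minimum at the reactant end of the path; unless something else is named they are given in electronic energy, in the gas phase, at B3LYP-D3(BJ)/def2-SVP.

B: Take the shape of the path at once.

A: The calculation finds that the path has a single stage.

B: Good. Now pick a point on the way up, and look at the gap between oxygen and the terminal carbon and at the bond from sulfur to the methylene carbon.

A: In the calculation, 24% into the stretch of the path in which the bonds change, the electronic energy at B3LYP-D3(BJ)/def2-SVP in the gas phase stands at 9.0 kcal/mol above the minimum at the reactant end of the path; C1-O4 is 2.38 Å long (bond order 0.15), C7-S5 is 2.20 Å long (0.59).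

B: Where is the top from there?

A: According to the calculation, the transition state comes at 50% of the stretch of the path in which the bonds change, and judged by how far the bond changes have come, the transition state is central.

B: Which of the two sigma bonds has come further at that place?

A: The computed bond orders say that C7-S5 is further along than C1-O4 at the transition state.

B: Can each bond be given its own mark on the path?

A: It can. By the calculation, C7-S5 reaches half of its change at 45% of the stretch of the path in which the bonds change, and C1-O4 reaches half of its change at 59% of that stretch.

B: Now go beyond the top and look at the same two distances again.

A: On the product side the calculation shows that 76% into the stretch of the path in which the bonds change, the electronic energy at B3LYP-D3(BJ)/def2-SVP in the gas phase stands at 6.7 kcal/mol above the minimum at the reactant end of the path; C1-O4 is 1.68 Å long (bond order 0.73), C7-S5 is 2.67 Å long (0.14).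

B: That leaves the height. What does the path itself give?

A: The calculation gives a 13.1 kcal/mol barrier in electronic energy above the minimum at the reactant end of the path at B3LYP-D3(BJ)/def2-SVP in the gas phase.

B: And with the energy taken again on the same geometries?

A: Then the calculation gives a 25.6 kcal/mol barrier in electronic energy above the minimum at the reactant end of the path at ωB97M-V/def2-TZVP//B3LYP-D3(BJ)/def2-SVP in the gas phase.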